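`C[C:8](C)=[N+:9](c1ccccc1Cl)[BH3-:4]`

Look at H4, B4 and C8 in this drawing, and ask which bonds have to be made and which have to be broken: `C[C:8](C)=[N+:9](c1ccccc1Cl)[BH3-:4]>>C[CH:8](C)[N:9](c1ccccc1Cl)[BH2:4]`. The step drawn here, read from left to right, is a hydride shift from boron to carbon in the Lewis adduct of a borane and an imine. The step starts from the Lewis adduct of the borane and the imine, and the B-N bond stays; the saddle point and the path are computed here for that adduct alone, in the gas phase.

What do you have on the left? You have one molecule with two neighbouring formal charges: plus on N9, minus on B4. B4 carries three hydrogens, H4 among them. N9 has a double bond to C8 and a single bond to a benzene ring, and that ring bears a chlorine on the carbon next to the one attached to N9. C8 carries two methyl groups.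

And what do you have on the right? H4-C8 is the new bond and B4-H4 is lost: H4 passes from B4 to C8. C8-N9 drops to a single bond. C8 and its two methyl groups now make up an isopropyl group on N9, which has three single bonds as drawn. B4 carries two hydrogens and has three bonds in all. You will find no formal charge anywhere in this neutral product.

The energies are electronic, in the gas phase; each reaction energy is taken between the reactant and the product, each at its lowest located minimum; the two levels differ in how the energy is computed, not in the structures: the geometries are those of B3LYP-D3(BJ)/def2-SVP. This step's reaction energy reads -23.5 kcal/mol at B3LYP-D3(BJ)/def2-SVP and -22.0 kcal/mol at B3LYP-D3(BJ)/def2-TZVP; the shift is +1.5 kcal/mol. Over 90 counted steps of this class, the median shift is +1.3 kcal/mol, with eight of ten between +0.9 kcal/mol and +1.6 kcal/mol; this step, one of those counted, lies inside that span. As to a further step of the class, the estimate of the reaction energy at B3LYP-D3(BJ)/def2-TZVP is the value at B3LYP-D3(BJ)/def2-SVP plus 1.3 kcal/mol, usually to within 0.4 kcal/mol, that span's farthest reach from its median; such a margin covers the move from one level to the other and says nothing of the error left at the second. Applied to this step, the rule turns -23.5 kcal/mol into -22.2 kcal/mol (plus 1.3 kcal/mol); the calculation at B3LYP-D3(BJ)/def2-TZVP has -22.0 kcal/mol; the difference, 0.2 kcal/mol, is inside the margin.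

How often such an estimate holds was counted on some computed cases of the class; for further cases it may hold less often.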